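The forecaster had the drawing and nothing else. It could see the atoms, the groups on them and the bonds that change. It could see no energy and no distance from any calculation. So I begin where it began, with the structures.

The step as drawn: `CC(C)/[CH:1]=[CH:6]\[CH2:2][O:5][C:3]#[N:4]>>CC(C)[C@@H:1]([CH:6]=[CH2:2])[N:4]=[C:3]=[O:5]`.

The step drawn here, read from left to right, is a [3,3]-sigmatropic rearrangement of an allylic cyanate or thiocyanate to an isocyanate or isothiocyanate.

I read the labels. C1 carries the isopropyl group and shares a double bond with C6. C6 is joined to C2. C2 carries O5. O5 is joined to C3, and C3 holds N4 by a triple bond. I count along that chain: C1, C6, C2, O5, C3, N4. That makes six atoms. N4-C1 forms, and the two ends of the chain meet. O5-C2 breaks. C6-C1 drops to a single bond. C2-C6 rises to a double bond. C3-O5 rises to a double bond. N4-C3 drops to a double bond. Neither side carries a formal charge. In the product N4 stands on C1, beside the isopropyl group, and C6 and C2 form the terminal alkene.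

Now to what the forecaster made of this. The forecaster reasoned that the step would be a single neutral reorganization. The forecaster judged the isocyanate to be far more stable than the cyanate. It inferred a strongly exothermic step. The forecaster argued that the nitrogen end would be a good nucleophilic terminus. It thought the allylic carbon-oxygen bond a good leaving partner. The forecaster concluded that the barrier would be lower than for an all-carbon analogue. It reasoned that a product so much lower in energy would give a transition state resembling the reactant. The forecaster concluded that the transition state would be early. O5-C2 should then be stretched only somewhat. N4-C1 should still be long. It guessed a figure for the barrier and a distance for each of these two bonds.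

I fix those guesses in mind and turn to the calculation. The setting, unless another is named: electronic energy, ωB97M-V/def2-TZVP//B3LYP-D3(BJ)/def2-SVP, the gas phase, with a barrier measured from the reactant at its lowest located minimum.

My opening question: how high is the climb? The calculation gives a barrier of 19.1 kcal/mol above the reactant at its lowest located minimum, in electronic energy at ωB97M-V/def2-TZVP//B3LYP-D3(BJ)/def2-SVP in the gas phase. The blind forecast of 23.0 kcal/mol for the barrier in electronic energy above the reactant at its lowest located minimum at ωB97M-V/def2-TZVP//B3LYP-D3(BJ)/def2-SVP in the gas phase proved 3.9 kcal/mol too high.

Then the far end of the step. The path closes with a reaction energy that comes to -27.0 kcal/mol between the reactant and the product, each at its lowest located minimum, in electronic energy at ωB97M-V/def2-TZVP//B3LYP-D3(BJ)/def2-SVP in the gas phase.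

Now the geometry, bond by bond. I take the breaking bond, O5-C2. The path begins with O5-C2 at 1.48 Å at the reactant end of the path. The optimised structure has O5-C2 at 2.04 Å at the transition state. The forecast of 1.95 Å for O5-C2 proved 0.09 Å too short, which counts as a hit.

I take the forming bond, N4-C1. The path finishes with N4-C1 at 1.44 Å at the product end of the path. The same optimised structure holds N4-C1 at 2.52 Å at the transition state. The forecast of 2.25 Å for N4-C1 proved 0.27 Å too short.

Now I leave the distances. Charges are IAO charges and bond orders are Wiberg bond orders in the IAO basis, at B3LYP-D3(BJ)/def2-SVP.

I look at the two main bonds again. The breaking bond stands as O5-C2 with a bond order of 0.34 at the transition state, and the forming one as N4-C1 with a bond order of 0.15. On the side of C3 I find C3-O5 with a bond order of 1.51 and N4-C3 with a bond order of 2.40. On the side of C6 I find C2-C6 with a bond order of 1.42 and C6-C1 with a bond order of 1.53.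

The charges come next, each atom at both points. For the oxygen I have O5 with a charge of -0.29 e at the reactant end of the path, then O5 with a charge of -0.39 e at the transition state. For the carbon that receives the nitrogen I have C1 with a charge of -0.08 e at the reactant end of the path, then C1 with a charge of 0.02 e at the transition state.

Now the sequence. Along the path O5-C2 changes before N4-C1. Along the path the bonds change in one stage. The step carries a synchronicity of 0.41 at the transition state. At the transition state, O5-C2 is further along than N4-C1.

How far has each bond come? O5-C2 has made 60% of its change in bond order at the transition state. N4-C1 has made 16% of its change in bond order. The two forming and breaking bonds have made 38% of their change in bond order on average. The blind forecast that the transition state would be early holds: this is an early transition state.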